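`C[n:3]1[n:7][n:8][c:1](-c2ccc(C3CCC3)cc2)[n:5]1`

Two bonds have to break in this step, C1-N8 and N3-N7, and the ring opens at both places; in the same step C1-N5 ends as the triple bond of the open-chain product, and N7-N8 ends as the triple bond of dinitrogen. With its labels, the whole change is `C[n:3]1[n:7][n:8][c:1](-c2ccc(C3CCC3)cc2)[n:5]1>>C[N-:3][N+:5]#[C:1]c1ccc(C2CCC2)cc1.[N:7]#[N:8]`.

The reactant, `C[n:3]1[n:7][n:8][c:1](-c2ccc(C3CCC3)cc2)[n:5]1`, is built on a five-membered ring of four nitrogen atoms and one carbon atom. Going round the ring from the carbon, the atoms run C1, N8, N7, N3, N5, and N5 is bonded back to C1. N3 bears a methyl group. C1 bears a phenyl ring, and the position para to that link carries a cyclobutyl group. N5, N7 and N8 carry no substituent. N5 stands between the two substituted ring atoms and is bonded to both of them; N7 and N8 form the other link between those atoms.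

Two products leave the step. One is dinitrogen, `[N:7]#[N:8]`, made up of N7 and N8, the two neighbouring ring nitrogens without a substituent. The other is `C[N-:3][N+:5]#[C:1]c1ccc(C2CCC2)cc1`, in which N3 is joined to N5 and N5 is joined to C1, an open chain of three atoms. The methyl group stays on N3, which is drawn with a formal negative charge. N5, in the middle of the chain, is drawn with a formal positive charge and has no substituent. The phenyl ring stays on C1, and the cyclobutyl group stays at its para position. One molecule thus gives two, and no other partner appears in the equation.

As drawn, this reaction is a loss of dinitrogen from a 2,5-disubstituted tetrazole to a nitrile imine; a card of that class is counted over 39 such reactions that we have computed ourselves, each with a path that joins its two ends; all of them have an acceptor group, an alkyl group or a substituted alkyl group as their varied group; the same holds of this reaction, which is not one of them. At ωB97M-V/def2-TZVP//B3LYP-D3(BJ)/def2-SVP in the gas phase, all energies are electronic; a barrier counts from the minimum at the reactant end of the path. The card's median barrier, 51.5 kcal/mol, serves as the estimate for this reaction; eight of ten of the card's barriers lie between 45.7 kcal/mol and 52.9 kcal/mol. Tried on its own members, each left out in turn, the median of the others misses the calculated barrier by 2.3 kcal/mol on the mean; 79% of these estimates lie within two kcal/mol. Calculated, this reaction's barrier is 51.6 kcal/mol. That lies inside the span of the card's middle eight tenths. The estimate is 0.1 kcal/mol too low; this miss is smaller than the card's mean error, 2.3 kcal/mol. At the saddle point, for C1-N8 the card's middle eight tenths run from 1.78 Å to 1.83 Å; the median of all, 1.81 Å, is the estimate; the calculated length, 1.83 Å, lies 0.02 Å from it; for N3-N7 the card's middle eight tenths run from 2.13 Å to 2.26 Å; the median of all, 2.16 Å, is the estimate; the calculated length, 2.14 Å, lies 0.02 Å from it. By how far its bonds have changed, this is a late transition state.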